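`O=[N+]([O-])[C@H:8]([CH2:4][CH:5]=[CH2:3])[CH:6]=[CH2:7]>>O=[N+]([O-])/[CH:8]=[CH:6]\[CH2:7][CH2:3][CH:5]=[CH2:4]`

`c1ccc(O[C@@H:8]([CH2:4][CH:5]=[CH2:3])[CH:6]=[CH2:7])cc1>>c1ccc(O/[CH:8]=[CH:6]\[CH2:7][CH2:3][CH:5]=[CH2:4])cc1`

As drawn, from left to right, either reaction is a Cope rearrangement.

In the nitro member and the phenoxy member alike, the reacting atoms are six carbons in one chain, running C7, C6, C8, C4, C5, C3, with a double bond at each end of it, between C7 and C6 and between C5 and C3. C8 carries a vinyl group made of C6 and C7, an allyl group made of C4, C5 and C3, one hydrogen and the group that varies. In each reaction the new bond C3-C7 forms between the two chain ends, and C4-C8 breaks within the chain. C3-C5 and C6-C7 each drop to a single bond; C5-C4 and C8-C6 each rise to a double bond. The one group that is changed stands directly on C8, an atom of the breaking bond: a nitro group bound through its nitrogen in the nitro member, a phenoxy group bound through its oxygen in the phenoxy member. Each product is a chain of six carbons running C4, C5, C3, C7, C6, C8, with a double bond at each end, and the group stays on C8. The nitro member gives a nitroalkene, and the phenoxy member gives an enol ether.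

The energies in both media rest on the geometries optimised in the gas phase; all barriers here are electronic energies from one level, B3LYP-D3(BJ)/def2-SVP; the two barriers have the same kind of zero: the reactant at its lowest located minimum; no lower barrier is named where the two lie within 1.0 kcal/mol. In the gas phase one finds a barrier of 30.5 kcal/mol for the nitro member and of 31.3 kcal/mol for the phenoxy member, a gap of 0.8 kcal/mol: too close to call. In a conductor-like polarizable continuum model of acetonitrile the calculation gives 30.3 kcal/mol for the nitro member and 31.4 kcal/mol for the phenoxy member: the nitro member has the lower barrier, by 1.1 kcal/mol. Between the gas phase and the conductor-like model of acetonitrile the two barriers move by -0.2 kcal/mol (the nitro member) and +0.1 kcal/mol (the phenoxy member); the phenoxy member's barrier less the nitro member's makes a gap of +0.8 kcal/mol before the change and of +1.1 kcal/mol after, a move of 0.3 kcal/mol. Across 249 counted pairs of 192 reactions in this class, a gap moves by 0.3 kcal/mol in the median where a barrier moves by 0.2 kcal/mol (sizes alone), and by 0.5 kcal/mol or less in eight pairs of ten; where the gap is called in the gas phase, in 150 pairs, the order holds in the conductor-like model of acetonitrile in 144, turns in none and is too close to call in 6; this pair is among those counted. Turning to a further pair of the class, the gap in the conductor-like model of acetonitrile is estimated as the gap in the gas phase, plus or minus 0.5 kcal/mol in eight cases of ten; a barrier by itself moves by 0.2 kcal/mol in the median, no further than a gap (0.3 kcal/mol); what is counted is what the change of medium does to a pair's gap, not the error of the continuum model. With 0.3 kcal/mol, the move of this pair's gap lies within the allowance of 0.5 kcal/mol; too close to call in the gas phase, the pair's order is called in the conductor-like model of acetonitrile: the nitro member has the lower barrier.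

How often such an estimate holds was counted on some computed cases of the class; for further cases it may hold less often.

On the same geometries the more reliable ωB97M-V/def2-TZVP gives gas-phase barriers of 38.0 kcal/mol for the nitro member and 38.4 kcal/mol for the phenoxy member.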